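In `C[c:3]1[n:5][n:8](-c2ccncc2)[c:7](=O)[o:2]1>>C[C:3]#[N+:5][N-:8]c1ccncc1.O=[C:7]=[O:2]` the bonds that have to break are C3-O2 and N8-C7, and the product side holds no bond between atoms that were apart in the reactant. The step drawn here, read from left to right, is a loss of carbon dioxide from a 1,3,4-oxadiazol-2(3H)-one to a nitrile imine. The reactant `C[c:3]1[n:5][n:8](-c2ccncc2)[c:7](=O)[o:2]1` is a five-membered heterocycle built from one oxygen, two nitrogens and two carbons. Going round the ring from the oxygen, O2 is bonded to C3, C3 to N5, N5 to N8, N8 to C7, and C7 back to O2. C3 carries a methyl group, and in a localised drawing C3-N5 is the double bond of the ring. N5 bears no substituent. N8 carries a pyridine ring, attached through the ring carbon opposite the pyridine nitrogen, and none of the bonds of that ring changes. C7 bears an exocyclic carbonyl oxygen. Cutting C3-O2 and N8-C7 divides the five-membered ring into two fragments: a three-atom chain of C3, N5 and N8 with the methyl group at one end and the pyridine ring at the other, and a unit of C7 with its two oxygens. In the nitrile imine `C[C:3]#[N+:5][N-:8]c1ccncc1`, C3-N5 is drawn as a triple bond, N5 has a formal positive charge, and N8 has a formal negative charge. In carbon dioxide `O=[C:7]=[O:2]`, C7-O2 is drawn as a double bond, and C7 bears two doubly bonded oxygens. Electronic energies in the gas phase, barriers from the reactant at its lowest located minimum; both levels on geometries from B3LYP-D3(BJ)/def2-SVP. Between B3LYP-D3(BJ)/def2-SVP and ωB97M-V/def2-TZVP this step's barrier moves by +5.6 kcal/mol: from 53.3 kcal/mol to 58.9 kcal/mol. Among the 54 steps of its class computed alike the median move is +5.6 kcal/mol; between +5.1 kcal/mol and +6.7 kcal/mol lie eight of ten: this step lies inside that span. The barrier at B3LYP-D3(BJ)/def2-SVP with the class's median added came within 1.1 kcal/mol of the barrier at ωB97M-V/def2-TZVP in eight of ten or more of these steps: allow for as much on a next step of the class. For this step the sum is 58.9 kcal/mol and the barrier at ωB97M-V/def2-TZVP 58.9 kcal/mol: 0.0 kcal/mol apart, within the allowance; without the median added the miss is 5.6 kcal/mol; this step is itself among the 54 steps counted.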